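Student: When a paper quotes a barrier for this cycloaddition, how much does that number depend on the level at which it was evaluated?

Tutor: Let us look at the step itself before any number. The whole reaction is `CC(=O)/[CH:3]=[N+:9](/C)[O-:4].CC(=O)[C:7]#[CH:6]>>CC(=O)[C@H:3]1[N:9](C)[O:4][CH:6]=[C:7]1C(C)=O`. In `CC(=O)/[CH:3]=[N+:9](/C)[O-:4]` the carbon C3 carries an acetyl group and a hydrogen, and it is drawn with a double bond to N9. N9 bears a methyl group and a formal positive charge, and its neighbour O4 bears the formal negative charge. The other molecule, `CC(=O)[C:7]#[CH:6]`, is an alkyne: C7 carries an acetyl group, while C6 is the terminal carbon with only a hydrogen. Two bonds form, C3-C7 and O4-C6. In the drawn product C3-N9 drops to a single bond, and the triple bond C7-C6 is drawn as a double bond. So the acetyl-bearing carbons of the two molecules end up as neighbours in a five-membered ring, and O4 is attached to the unsubstituted alkyne carbon. At the saddle point the reacting atoms form a ring of five atoms.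

Now the energies need a convention: the level is B3LYP-D3(BJ)/def2-SVP in the gas phase and the energies are given in electronic energy, unless something else is named; a barrier is counted from the separated molecules. The saddle point and the minima on both sides were optimised at that level, and every other level is a single-point evaluation on those structures.

What does going to each of the other two levels do to the barrier, and how high is the barrier at each of the three levels?

Take the shifts to begin with. For the level with the related name, set against B3LYP-D3(BJ)/def2-SVP, B3LYP/6-31G(d)//B3LYP-D3(BJ)/def2-SVP raises the barrier, counted from the separated molecules, by 8.1 kcal/mol, both in electronic energy in the gas phase. For the remaining level, set against B3LYP-D3(BJ)/def2-SVP, ωB97X-D/6-311+G(d,p)//B3LYP-D3(BJ)/def2-SVP raises the barrier, counted from the separated molecules, by 5.0 kcal/mol, both in electronic energy in the gas phase.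

With the shifts in hand, here are the barriers themselves: the barrier in electronic energy above the separated molecules in the gas phase, always with the saddle point and the minima on both sides as optimised at B3LYP-D3(BJ)/def2-SVP, comes to 2.8 kcal/mol at B3LYP-D3(BJ)/def2-SVP, 11.0 kcal/mol at B3LYP/6-31G(d) and 7.8 kcal/mol at ωB97X-D/6-311+G(d,p).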